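What can be read off the drawings before any energy is known? The trifluoromethyl member is `[CH:3]#[N+:2][CH2-:7].C[C:8](C)=[CH:6]C(F)(F)F>>C[C:8]1(C)[CH2:7][N:2]=[CH:3][C@H:6]1C(F)(F)F`, and the methoxycarbonyloxy member is `[CH:3]#[N+:2][CH2-:7].COC(=O)O[CH:6]=[C:8](C)C>>COC(=O)O[C@@H:6]1[CH:3]=[N:2][CH2:7][C:8]1(C)C`. The first partner is the same in both. The group that differs stands on C6, an atom that gains a bond, and it is a trifluoromethyl group in one member and a methoxycarbonyloxy group, joined through oxygen, in the other. Its neighbour C8 carries two methyl groups in both members. Two bonds form, C3-C6 and C7-C8. The product `CC1(C)CN=C[C@H]1C(F)(F)F` contains a five-membered ring.

What should the change at C6 do? The forecaster reasoned that the surroundings of C8 were identical in the two members and that the comparison came down to electronics. It pictured C7 as a nucleophilic carbanion end and C3 as an electrophilic nitrilium carbon, probably mistakenly, as the nucleophilic end of a simple nitrile ylide is usually the nitrile carbon, here C3. It reasoned that the trifluoromethyl group would pull density out of the double bond and lower its empty orbital. It expected negative charge developing on C6 to be stabilised by the group beside it. The forecaster thought the carbonate oxygen would do the opposite. It expected the lone pair of that oxygen to push density into C6 (probably a mistake, as such a lone pair enriches the far carbon, C8) and to make C6 the wrong place for C3 to land. The forecaster concluded that the trifluoromethyl member would have the lower barrier and that the other member would lie above it by a definite gap.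

Unless something else is named, barriers are counted from the separated molecules and given in electronic energy, in the gas phase, at ωB97M-V/def2-TZVP//B3LYP-D3(BJ)/def2-SVP. On the order of the two members, the blind forecast that the trifluoromethyl member would have the lower barrier holds: the barrier in electronic energy above the separated molecules at ωB97M-V/def2-TZVP//B3LYP-D3(BJ)/def2-SVP in the gas phase for the trifluoromethyl member, 7.8 kcal/mol, is lower than that for the methoxycarbonyloxy member, 11.5 kcal/mol. The blind forecast of 3.5 kcal/mol for the gap by which the trifluoromethyl member would lie below the other, both barriers taken in electronic energy above the separated molecules at ωB97M-V/def2-TZVP//B3LYP-D3(BJ)/def2-SVP in the gas phase, came out 0.2 kcal/mol too small, which counts as a hit.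

How large is the step from one member to the other? The barrier in electronic energy above the separated molecules at ωB97M-V/def2-TZVP//B3LYP-D3(BJ)/def2-SVP in the gas phase of the methoxycarbonyloxy member lies 3.7 kcal/mol above that of the trifluoromethyl member. And at the level of the geometries? The barrier in electronic energy above the separated molecules at B3LYP-D3(BJ)/def2-SVP in the gas phase for the trifluoromethyl member, 4.3 kcal/mol, is lower than that for the methoxycarbonyloxy member, 8.7 kcal/mol.

Next, what has to be known about the transition states themselves? By bond order is meant the Wiberg bond order in the IAO basis, by charge the IAO charge, at B3LYP-D3(BJ)/def2-SVP. Where on the path do they stand? The transition state is early in both members.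

The bond that touches the changed group is C3-C6, and its partner in the ring closure is C7-C8. How do the two compare within each member? C7-C8 and C3-C6 are about equally far along at the transition state of the trifluoromethyl member, and C3-C6 and C7-C8 are about equally far along at the transition state of the methoxycarbonyloxy member. Between the members, the two members are about the same in the share of its change in bond order that C3-C6 has made, the share of its change in bond order that C7-C8 has made and the charge on C7, all at the transition state.

Where does the step end? The reaction energy in electronic energy between the separate, relaxed molecules of the two sides at ωB97M-V/def2-TZVP//B3LYP-D3(BJ)/def2-SVP in the gas phase for the trifluoromethyl member, -74.9 kcal/mol, and that for the methoxycarbonyloxy member, -73.9 kcal/mol, are about the same.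

That leaves the charges on the alkene carbons and on the atom that meets them. What does C3 carry? The trifluoromethyl member shows a charge of -0.09 e on C3 at the transition state of the trifluoromethyl member, and the methoxycarbonyloxy member shows a charge of -0.11 e on C3 at the transition state of the methoxycarbonyloxy member. What of the atom bearing the changed group? The charge on C6 at the transition state of the trifluoromethyl member, -0.23 e, is more negative than that at the transition state of the methoxycarbonyloxy member, 0.02 e. And its neighbour, the atom that meets C7? The charge on C8 at the transition state of the methoxycarbonyloxy member, -0.03 e, is more negative than that at the transition state of the trifluoromethyl member, 0.02 e.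

Does the charge on C8 go along with the barrier in this pair?

In this pair the lower barrier in electronic energy above the separated molecules at ωB97M-V/def2-TZVP//B3LYP-D3(BJ)/def2-SVP in the gas phase goes with the more positive charge on C8 at the transition state.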